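`CC(C)C[C:7](=[O:2])[SiH:6](C)C`

An isobutyl group and a dimethylsilyl group sit on the carbonyl carbon C7 of the reactant, and the silicon atom Si6 of that silyl group also carries one hydrogen. The reaction as drawn is `CC(C)C[C:7](=[O:2])[SiH:6](C)C>>CC(C)C[C:7][O:2][SiH:6](C)C`. As drawn, from left to right, this step is a 1,2-shift of silicon from carbon to oxygen in an acylsilane. On the left stands the acylsilane `CC(C)C[C:7](=[O:2])[SiH:6](C)C`, in which O2 is joined to C7 by a double bond and Si6 is joined to C7 by a single bond. On the right stands the siloxycarbene `CC(C)C[C:7][O:2][SiH:6](C)C`, an isomer of the reactant, with O2 between C7 and Si6. Each side holds one neutral molecule, and no atom on either side is drawn with a formal charge. New on the product side is the Si6-O2 bond. The Si6-C7 bond is gone, and C7-O2 drops to a single bond. C7 carries four bonds in the reactant, counting the double bond as two, and two bonds in the product. In the product it is a carbene carbon with no hydrogen on it. A single level serves throughout, B3LYP-D3(BJ)/def2-SVP in the gas phase, for geometries and harmonic frequencies too; both reaction energies are differences between the reactant and the product, each at its lowest located minimum, product side less reactant side; in this class one molecule becomes another. This step has an electronic reaction energy of 31.9 kcal/mol; with zero-point energy it stands at 30.7 kcal/mol: a correction of -1.2 kcal/mol. Every vibration keeps some energy even at absolute zero, its zero-point energy; no molecule is gained or lost here, so the correction reflects stiffer or softer vibrations, not more or fewer of them. Taking every class together, over 14,077 computed steps in which one molecule becomes another, none larger than 26 non-hydrogen atoms, the median correction is 0.0 kcal/mol, four in five from -0.9 kcal/mol to +1.8 kcal/mol; without a class to go by, the estimate is the electronic reaction energy itself, give or take 1.8 kcal/mol. Narrowed to this class (105 counted steps) the median correction is -0.7 kcal/mol and four in five fall between -0.9 kcal/mol and -0.3 kcal/mol; the step told here stands under that range. For a further step of the class: take 0.7 kcal/mol off its electronic reaction energy to obtain the one with zero-point energy; margin 0.4 kcal/mol, as far as that range reaches from the median; a margin here is on the correction alone, not on the reaction energy's own accuracy. On this step the coarser rule adds nothing: 31.9 kcal/mol against 30.7 kcal/mol computed, 1.2 kcal/mol apart, inside the coarser rule's margin of 1.8 kcal/mol. Worked with the class's median, 31.9 kcal/mol less 0.7 kcal/mol comes to 31.2 kcal/mol, 0.5 kcal/mol from the computed 30.7 kcal/mol, outside the class's margin of 0.4 kcal/mol; on this step the class's rule is the closer of the two.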